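`CC(=O)O[C:8]([CH:4]=[CH2:9])=[CH2:6].C[C:5](C)=[CH:3][N+](=O)[O-]`

Six reacting atoms make up the ring at the saddle point of this step, C9, C4, C8, C6, C5 and C3, and the labels belong to this drawing: `CC(=O)O[C:8]([CH:4]=[CH2:9])=[CH2:6].C[C:5](C)=[CH:3][N+](=O)[O-]>>CC(=O)O[C:8]1=[CH:4][CH2:9][C@H:3]([N+](=O)[O-])[C:5](C)(C)[CH2:6]1`. The first molecule has the double bonds C9-C4 and C8-C6, linked through the single bond C4-C8, with the ester oxygen on C8. The second has the double bond C3-C5, with the nitro group on C3 and two methyl groups on C5. C9-C3 and C6-C5 are the two new bonds. C4-C8 rises to a double bond, while C9-C4, C8-C6 and C3-C5 each drop to a single bond. The product is a six-membered ring with the nitro group on C3, two methyl groups on C5 and the ester oxygen still on C8. The step drawn here, read from left to right, is a Diels-Alder reaction. The saddle point is exo, with the nitro group as the reference.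

Note to self on the structures: the saddle point and the minima on both sides were optimised at B3LYP-D3(BJ)/def2-SVP, and every other level here is a single point on those geometries. How high is the barrier at the level of the geometry? What number does each of the other levels give for this one saddle point?

Energies are given in electronic energy at B3LYP-D3(BJ)/def2-SVP in the gas phase and a barrier is counted from the separated molecules, unless something else is named. Start with the geometry's own level, where this step has a barrier of 12.2 kcal/mol in electronic energy above the separated molecules at B3LYP-D3(BJ)/def2-SVP in the gas phase. For the step as a whole, I get a reaction energy that comes to -47.4 kcal/mol in electronic energy between the separate, relaxed molecules of the two sides at B3LYP-D3(BJ)/def2-SVP in the gas phase.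

Next in line is B3LYP/def2-SVP, which gives a barrier of 24.7 kcal/mol in electronic energy above the separated molecules at B3LYP/def2-SVP//B3LYP-D3(BJ)/def2-SVP in the gas phase. The two sides of the step are then separated by a reaction energy that comes to -36.9 kcal/mol in electronic energy between the separate, relaxed molecules of the two sides at B3LYP/def2-SVP//B3LYP-D3(BJ)/def2-SVP in the gas phase. Set against B3LYP-D3(BJ)/def2-SVP, B3LYP/def2-SVP//B3LYP-D3(BJ)/def2-SVP raises the barrier, counted from the separated molecules, by 12.5 kcal/mol; both barriers are in electronic energy in the gas phase.

Another functional on this basis set comes next, PBE0-D3(BJ)/def2-SVP, with a barrier of 10.8 kcal/mol in electronic energy above the separated molecules at PBE0-D3(BJ)/def2-SVP//B3LYP-D3(BJ)/def2-SVP in the gas phase. For the whole step, this level has a reaction energy that comes to -57.2 kcal/mol in electronic energy between the separate, relaxed molecules of the two sides at PBE0-D3(BJ)/def2-SVP//B3LYP-D3(BJ)/def2-SVP in the gas phase. Set against B3LYP-D3(BJ)/def2-SVP, PBE0-D3(BJ)/def2-SVP//B3LYP-D3(BJ)/def2-SVP lowers the barrier, counted from the separated molecules, by 1.4 kcal/mol; both barriers are in electronic energy in the gas phase.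

Last comes M06-2X/6-311+G(d,p), the one level here with another basis set, and it gives a barrier of 16.2 kcal/mol in electronic energy above the separated molecules at M06-2X/6-311+G(d,p)//B3LYP-D3(BJ)/def2-SVP in the gas phase. Its entry for the whole step is a reaction energy that comes to -50.7 kcal/mol in electronic energy between the separate, relaxed molecules of the two sides at M06-2X/6-311+G(d,p)//B3LYP-D3(BJ)/def2-SVP in the gas phase. Set against B3LYP-D3(BJ)/def2-SVP, M06-2X/6-311+G(d,p)//B3LYP-D3(BJ)/def2-SVP raises the barrier, counted from the separated molecules, by 4.0 kcal/mol; both barriers are in electronic energy in the gas phase.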